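`CC(C)(C)[C@H]1[C@H]([N+](=O)[O-])[C@@H:9]2[CH:8]=[CH:5][C@H:1]1[N:4]=[N:6]2`

Student: What exactly is the barrier of this step, given that I keep seeing different numbers for it?

Tutor: Let us begin with the drawing, which tells us a good deal. The tert-butyl group stands on the ring carbon bonded to C1, and the nitro group stands on the ring carbon bonded to C9. Neither group sits on a reacting atom. C1 and C9 each hold one end of a bridge made of two nitrogens, N4 and N6, while C5 and C8 share the one carbon-carbon double bond of the reactant.

The step as drawn is `CC(C)(C)[C@H]1[C@H]([N+](=O)[O-])[C@@H:9]2[CH:8]=[CH:5][C@H:1]1[N:4]=[N:6]2>>CC(C)(C)[C@H]1[C@H]([N+](=O)[O-])[CH:9]=[CH:8][CH:5]=[CH:1]1.[N:4]#[N:6]`. The step drawn here, read from left to right, is a retro-Diels-Alder loss of dinitrogen from the bicyclic adduct of an azine and an alkene.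

C1-N4 and N6-C9 break, and N4 and N6 leave as dinitrogen. C8-C5 drops to a single bond, while C1-C5 and C9-C8 each rise to a double bond. The remaining carbon ring has six members and still carries both groups.

The forecaster reasoned that this extrusion is orbital-allowed. The forecaster concluded that the barrier should stay below that of a saturated analogue lacking the carbon-carbon double bond. The forecaster argued that two carbon-nitrogen bonds and a nitrogen-nitrogen double bond would be traded for a triple bond, a new carbon-carbon pi bond and conjugation. The step should therefore release energy.

Now we need a footing for the numbers: unless something else is named, an energy here is an electronic energy at ωB97M-V/def2-TZVP on geometries from B3LYP-D3(BJ)/def2-SVP in the gas phase, and a barrier is counted from the reactant at its lowest located minimum. On that footing, the step has a barrier in electronic energy above the reactant at its lowest located minimum at ωB97M-V/def2-TZVP//B3LYP-D3(BJ)/def2-SVP in the gas phase that comes to 10.1 kcal/mol. The blind forecast of 21.0 kcal/mol for the barrier in electronic energy above the reactant at its lowest located minimum at ωB97M-V/def2-TZVP//B3LYP-D3(BJ)/def2-SVP in the gas phase came out 10.9 kcal/mol too high.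

Your different numbers can come from one and the same saddle point. The barrier in electronic energy above the reactant at its lowest located minimum in the gas phase, always with the saddle point and the minima on both sides as optimised at B3LYP-D3(BJ)/def2-SVP, comes to 6.7 kcal/mol at B3LYP-D3(BJ)/def2-SVP, 9.4 kcal/mol at M06-2X/6-31G(d), 8.8 kcal/mol at M06-2X/def2-TZVP and 10.1 kcal/mol at ωB97M-V/def2-TZVP. Set against B3LYP-D3(BJ)/def2-SVP, M06-2X/6-31G(d)//B3LYP-D3(BJ)/def2-SVP raises the barrier, counted from the reactant at its lowest located minimum, by 2.7 kcal/mol, both in electronic energy in the gas phase. Likewise, set against B3LYP-D3(BJ)/def2-SVP, M06-2X/def2-TZVP//B3LYP-D3(BJ)/def2-SVP raises the barrier, counted from the reactant at its lowest located minimum, by 2.1 kcal/mol, both in electronic energy in the gas phase.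

That leaves the question of where the step leads. The path ends with a reaction energy of -37.7 kcal/mol in electronic energy between the minima at the two ends of the path at B3LYP-D3(BJ)/def2-SVP in the gas phase. The step shows a reaction energy of -39.6 kcal/mol in electronic energy between the minima at the two ends of the path at ωB97M-V/def2-TZVP//B3LYP-D3(BJ)/def2-SVP in the gas phase. The two sides have a reaction energy of -37.7 kcal/mol in electronic energy between the separate, relaxed molecules of the two sides at ωB97M-V/def2-TZVP//B3LYP-D3(BJ)/def2-SVP in the gas phase. The blind forecast of -50.0 kcal/mol for the reaction energy in electronic energy between the separate, relaxed molecules of the two sides at ωB97M-V/def2-TZVP//B3LYP-D3(BJ)/def2-SVP in the gas phase came out 12.3 kcal/mol too low.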